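The bonds to be made and broken are read from the atom labels of the reaction `Cl[C:5]#[N+:9][N-:8]c1ccccc1.C[C:4]#[C:3]CO>>C[c:4]1[n:8](-c2ccccc2)[n:9][c:5](Cl)[c:3]1CO`. As drawn, from left to right, this step is a 1,3-dipolar cycloaddition of a nitrile imine to an alkyne. Two bonds form, C5-C3 and N8-C4, and none of the links between atoms drawn on the left is severed. The left side holds two molecules. The nitrile imine `Cl[C:5]#[N+:9][N-:8]c1ccccc1` is an open chain with C5, N9 and N8 as its reacting atoms. C5 bears the chlorine atom and is triply bonded to N9. N9 carries a formal positive charge. N8 carries a formal negative charge and bears the phenyl group. The alkyne `C[C:4]#[C:3]CO` has its triple bond between C3 and C4, with the hydroxymethyl group on C3 and the methyl group on C4. The right side holds one molecule, `C[c:4]1[c:3](CO)[c:5](Cl)[n:9][n:8]1-c1ccccc1`, a pyrazole with a ring of five atoms and no formal charges. The triple bonds C5-N9 and C3-C4 of the left side are drawn in this ring as bonds of the aromatic type, each a double bond in a drawing with alternating bonds. The new bond C5-C3 links the carbon bearing the chlorine atom to the carbon bearing the hydroxymethyl group. The new bond N8-C4 links the nitrogen bearing the phenyl group to the carbon bearing the methyl group. In this class two molecules become one; both reaction energies are taken between the separate, relaxed molecules of the two sides, the reactant side's energy being taken off the product side's; energies, geometries and harmonic frequencies alike come from B3LYP-D3(BJ)/def2-SVP, gas phase. The electronic reaction energy of this step, -113.1 kcal/mol, becomes -107.4 kcal/mol with zero-point energy: the correction amounts to +5.7 kcal/mol. The correction is a change in zero-point energy, the energy that every vibration keeps even at absolute zero: where two molecules join, part of their translation and rotation turns into new vibrations, which add to the product side's zero-point energy. Over 22,029 computed steps of every class in which two molecules become one (up to 28 non-hydrogen atoms), the corrections centre on a median of +4.5 kcal/mol, with four in five between +3.4 kcal/mol and +5.6 kcal/mol; without a class to go by, the estimate is the electronic reaction energy plus 4.5 kcal/mol, give or take 1.1 kcal/mol. That margin comes from the classes counted, most of them cycloadditions, and holds less often outside them. In this class by itself 384 steps are counted: a median correction of +5.8 kcal/mol, with four in five from +5.3 kcal/mol to +7.0 kcal/mol; this step lies inside that range. The class's rule gives a further step's reaction energy with zero-point energy as its electronic reaction energy plus 5.8 kcal/mol, give or take 1.2 kcal/mol (how far that range reaches from its median); the margins told here describe the correction's spread, not the reaction energy's accuracy. Here the rule by the count of molecules yields -108.6 kcal/mol and the calculation -107.4 kcal/mol: a gap of 1.2 kcal/mol, outside that rule's margin of 1.1 kcal/mol. By the class's rule the estimate is -113.1 kcal/mol plus 5.8 kcal/mol, or -107.3 kcal/mol: a gap of 0.1 kcal/mol to the computed -107.4 kcal/mol, inside that rule's margin of 1.2 kcal/mol; here the class's rule comes nearer.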